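The ring of atoms in which the bonds change can be read off the drawn reaction: `C=C[C:7]#[N+:3][O-:4].FC(F)(F)/[N:1]=[CH:6]/c1ccccc1>>C=C[C:7]1=[N:3][O:4][C@H:6](c2ccccc2)[N:1]1C(F)(F)F`. It has five atoms: C7, N3 and O4 from one partner, C6 and N1 from the other.

The step drawn here, read from left to right, is a 1,3-dipolar cycloaddition of a nitrile oxide to an imine.

Two new bonds close this ring: C7-N1 forms and O4-C6 forms. N1-C6 drops to a single bond, and C7-N3, drawn triple on the left, is drawn double on the right. The formal charges on N3 and O4 are absent from the drawing of the product. The trifluoromethyl group stays on N1, the phenyl group on C6 and the vinyl group on C7.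

How high is the saddle point between these two ends? From which starting point is its height counted? What becomes of the number when the level or the medium changes?

The height comes first, and it needs a convention. Here it is: what follows is electronic energy at ωB97M-V/def2-TZVP on geometries from B3LYP-D3(BJ)/def2-SVP in the gas phase wherever nothing else is named, with each barrier counted from the separated molecules. On that footing the calculation gives a barrier of 11.1 kcal/mol in electronic energy above the separated molecules at ωB97M-V/def2-TZVP//B3LYP-D3(BJ)/def2-SVP in the gas phase.

Is the separated pair the one possible starting point? The same saddle point can be counted a second way, and this second zero yields a barrier of 17.8 kcal/mol in electronic energy above the complex of the two partners at ωB97M-V/def2-TZVP//B3LYP-D3(BJ)/def2-SVP in the gas phase.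

How far apart do the two zeros lie at the level of the geometries? Counted from the complex of the two partners the barrier in electronic energy at B3LYP-D3(BJ)/def2-SVP in the gas phase is 8.7 kcal/mol higher than counted from the separated molecules. Keep basis-set superposition in mind: with a double-zeta basis, partners that sit close use each other's basis functions, so the complex and the saddle point both come out a few kcal/mol too low relative to the separated molecules.

Now the geometries stay fixed and the level of theory is exchanged. What does the height of the saddle point become? The barrier in electronic energy above the separated molecules in the gas phase, always with the saddle point and the minima on both sides as optimised at B3LYP-D3(BJ)/def2-SVP, comes to 7.2 kcal/mol at B3LYP-D3(BJ)/def2-SVP, 5.9 kcal/mol at B3LYP-D3(BJ)/6-31G(d), 14.8 kcal/mol at M06-2X/def2-TZVP, 11.1 kcal/mol at PBE0-D3(BJ)/def2-TZVP and 11.1 kcal/mol at ωB97M-V/def2-TZVP.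

Each of these can be set against the level that produced the geometries. In one comparison, going from B3LYP-D3(BJ)/def2-SVP to B3LYP-D3(BJ)/6-31G(d)//B3LYP-D3(BJ)/def2-SVP, in electronic energy in the gas phase, lowers the barrier, counted from the separated molecules, by 1.2 kcal/mol. In a second, going from B3LYP-D3(BJ)/def2-SVP to M06-2X/def2-TZVP//B3LYP-D3(BJ)/def2-SVP, in electronic energy in the gas phase, raises the barrier, counted from the separated molecules, by 7.7 kcal/mol. In a third, going from B3LYP-D3(BJ)/def2-SVP to PBE0-D3(BJ)/def2-TZVP//B3LYP-D3(BJ)/def2-SVP, in electronic energy in the gas phase, raises the barrier, counted from the separated molecules, by 3.9 kcal/mol.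

What happens once a continuum surrounds the molecules? For the polar medium, going from the gas phase to a conductor-like polarizable continuum model of acetonitrile at B3LYP-D3(BJ)/def2-SVP, in electronic energy, raises the barrier, counted from the separated molecules, by 2.7 kcal/mol, and going from the gas phase to the SMD (solvation model based on density) continuum model of acetonitrile at B3LYP-D3(BJ)/def2-SVP, in electronic energy, raises the barrier, counted from the separated molecules, by 2.7 kcal/mol. For the other medium, going from the gas phase to a conductor-like polarizable continuum model of toluene at B3LYP-D3(BJ)/def2-SVP, in electronic energy, raises the barrier, counted from the separated molecules, by 1.4 kcal/mol, and going from the gas phase to the SMD (solvation model based on density) continuum model of toluene at B3LYP-D3(BJ)/def2-SVP, in electronic energy, raises the barrier, counted from the separated molecules, by 2.1 kcal/mol.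

The path ends in the closed ring `C=CC1=NO[C@H](c2ccccc2)N1C(F)(F)F`. How does that end stand against the start?

The step has a -22.8 kcal/mol reaction energy in electronic energy between the minima at the two ends of the path at B3LYP-D3(BJ)/def2-SVP in the gas phase.

The calculation gives a -31.3 kcal/mol reaction energy in electronic energy between the minima at the two ends of the path at ωB97M-V/def2-TZVP//B3LYP-D3(BJ)/def2-SVP in the gas phase.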